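In `Clc1ccccc1N1[CH2:9][CH:5]=[CH:1][CH2:3]1`, a five-membered ring holds one nitrogen, four carbons and a single carbon-carbon double bond, C5-C1. The nitrogen carries a benzene ring with a chlorine on the carbon next to the point of attachment. C9 and C3 are the two ring methylene carbons, each bonded to the nitrogen on one side and to an alkene carbon on the other: C9 to C5, C3 to C1. C9 bears H9 and C3 bears H3, and each of these carbons also has a second hydrogen that stays in place. The step is drawn as `Clc1ccccc1N1[CH2:9][CH:5]=[CH:1][CH2:3]1>>Clc1ccccc1-n1[cH:9][cH:5][cH:1][cH:3]1.[H][H]`. The step drawn here, read from left to right, is a loss of dihydrogen from a five-membered ring (a 1,4-elimination across the ring).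

Two bonds break, H9-C9 and C3-H3, and one forms, H9-H3. In the drawn product, C9-C5 and C1-C3 have gained double-bond character and C5-C1 has dropped to a single bond. The saddle point and the minima on both sides were optimised at B3LYP-D3(BJ)/def2-SVP in the gas phase, and each further level named below is a single point on those structures. How high is the barrier at each of these levels, and how far apart do the numbers lie? What energy separates the two sides of the step?

Unless the sentence names something else, read every energy as electronic energy at B3LYP-D3(BJ)/def2-SVP in the gas phase and every barrier as measured from the reactant at its lowest located minimum. For the level of the optimisation, the calculation gives a 50.1 kcal/mol barrier in electronic energy above the reactant at its lowest located minimum at B3LYP-D3(BJ)/def2-SVP in the gas phase. The first single point yields a 53.7 kcal/mol barrier in electronic energy above the reactant at its lowest located minimum at B3LYP/6-31G(d)//B3LYP-D3(BJ)/def2-SVP in the gas phase. A second functional on the same basis set yields a 53.5 kcal/mol barrier in electronic energy above the reactant at its lowest located minimum at M06-2X/6-31G(d)//B3LYP-D3(BJ)/def2-SVP in the gas phase. That second functional on another basis set comes to a 52.2 kcal/mol barrier in electronic energy above the reactant at its lowest located minimum at M06-2X/6-311+G(d,p)//B3LYP-D3(BJ)/def2-SVP in the gas phase. The remaining single point returns a 53.4 kcal/mol barrier in electronic energy above the reactant at its lowest located minimum at ωB97X-D/def2-SVP//B3LYP-D3(BJ)/def2-SVP in the gas phase.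

Now the energy between the two sides of the step, in the same order of levels. The level of the optimisation has a reaction energy of 8.1 kcal/mol in electronic energy between the separate, relaxed molecules of the two sides at B3LYP-D3(BJ)/def2-SVP in the gas phase. The first single point has a reaction energy of 7.0 kcal/mol in electronic energy between the separate, relaxed molecules of the two sides at B3LYP/6-31G(d)//B3LYP-D3(BJ)/def2-SVP in the gas phase. Next comes a reaction energy of 9.4 kcal/mol in electronic energy between the separate, relaxed molecules of the two sides at M06-2X/6-31G(d)//B3LYP-D3(BJ)/def2-SVP in the gas phase. The other basis set brings a reaction energy of 7.3 kcal/mol in electronic energy between the separate, relaxed molecules of the two sides at M06-2X/6-311+G(d,p)//B3LYP-D3(BJ)/def2-SVP in the gas phase. The last entry is a reaction energy of 10.8 kcal/mol in electronic energy between the separate, relaxed molecules of the two sides at ωB97X-D/def2-SVP//B3LYP-D3(BJ)/def2-SVP in the gas phase.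

How large is the shift in the barrier for each single point, set against the level of the optimisation? From B3LYP-D3(BJ)/def2-SVP to B3LYP/6-31G(d)//B3LYP-D3(BJ)/def2-SVP the barrier, counted from the reactant at its lowest located minimum, rises by 3.6 kcal/mol; both barriers are in electronic energy in the gas phase. For the second functional, from B3LYP-D3(BJ)/def2-SVP to M06-2X/6-31G(d)//B3LYP-D3(BJ)/def2-SVP the barrier, counted from the reactant at its lowest located minimum, rises by 3.4 kcal/mol; both barriers are in electronic energy in the gas phase. With its other basis set, from B3LYP-D3(BJ)/def2-SVP to M06-2X/6-311+G(d,p)//B3LYP-D3(BJ)/def2-SVP the barrier, counted from the reactant at its lowest located minimum, rises by 2.1 kcal/mol; both barriers are in electronic energy in the gas phase. Finally, from B3LYP-D3(BJ)/def2-SVP to ωB97X-D/def2-SVP//B3LYP-D3(BJ)/def2-SVP the barrier, counted from the reactant at its lowest located minimum, rises by 3.3 kcal/mol; both barriers are in electronic energy in the gas phase.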